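Which groups sit on the reacting atoms of `Cc1cccc([C:5](C)=[O+:1][BH-:8](C)C)c1>>Cc1cccc([C@@H:5](C)[O:1][B:8](C)C)c1`? C5 is a carbonyl carbon that bears a methyl group and an aromatic ring, and that ring carries a further methyl group meta to C5. O1 joins C5 by a double bond and carries a formal positive charge. B8 is bound to O1, to two methyl groups and to H8, and it carries a formal negative charge. The two formal charges cancel, so the adduct is neutral overall as drawn.

As drawn, from left to right, this step is a hydride shift from boron to carbon in the Lewis adduct of a borane and a carbonyl compound.

Which bonds to hydrogen change? H8 is the one hydrogen on B8, and C5 bears no hydrogen in the reactant. B8-H8 breaks and H8-C5 forms, so H8 ends up on carbon.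

What becomes of the link between carbon and oxygen? C5-O1 drops to a single bond. O1 stays attached to both C5 and B8, and its link to B8 is drawn as a single bond on both sides of the arrow. The methyl groups and the aromatic ring stay on the atoms that bore them in the reactant, and they take no part in the bonds that change.

What is new in the product, `C[B:8](C)[O:1][C@H:5](C)c1cccc(C)c1`? The new bond is H8-C5. C5 now bears four different groups, the former H8, O1, a methyl group and the aromatic ring, and it is drawn as a stereocentre with a defined configuration. O1 is uncharged and bridges C5 and B8. B8 is uncharged and bears O1 and its two methyl groups.

Geometries from B3LYP-D3(BJ)/def2-SVP; on them electronic energies in the gas phase, barriers from the reactant at its lowest located minimum.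

This step's barrier reads 11.8 kcal/mol at M06-2X/def2-TZVP and 11.9 kcal/mol at ωB97M-V/def2-TZVP, a move by +0.1 kcal/mol. The 30 steps of its class computed alike show +0.1 kcal/mol in the median for that change, eight of ten between -0.2 kcal/mol and +0.5 kcal/mol: this step lies inside that span. A small median move, +0.1 kcal/mol: on a next step of this class computed alike allow for 0.4 kcal/mol around the barrier at M06-2X/def2-TZVP with the median added: so near the sum came to the barrier at ωB97M-V/def2-TZVP in eight of ten or more of these steps. On this step itself 11.8 kcal/mol with the median added gives 11.9 kcal/mol, 0.0 kcal/mol from the 11.9 kcal/mol at ωB97M-V/def2-TZVP: within that allowance.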